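How high is the barrier of this step? The answer starts from the drawing.

`CN1CCC([C@@H]2Cc3ccccc3[C:2]2=[O:4])CC1.[RuH:3]1<-2<-3<-4<-5<-6(<-[NH:5](C)CC[O]1)<-[cH]1[c]6(C)[cH]2[c]5(C)[cH]3[c]41C>>CN1CCC([C@@H]2Cc3ccccc3[C@H:2]2[OH:4])CC1.[Ru:3]<-1<-2<-3<-4<-56(<-[cH]7[c]1(C)[cH]2[c]3([cH]4[c]57C)C)[O]CC[N:5]6C`

The source of both geometries and energies is OrbMol v2, a neural network potential.

The organic partner is an indanone. Its carbonyl group, C2-O4, belongs to a five-membered ring fused to a benzene ring, and the ring carbon beside C2 carries a piperidine ring with a methyl group on its nitrogen. The other partner is a ruthenium complex. H3 sits on Ru3, and H5 sits on N5, which also bears a methyl group. N5 and the alkoxide oxygen are joined by a two-carbon chain, and with Ru3 they close a five-membered ring. In the starting complex Ru3 bears mesitylene and an amino alkoxide.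

The step is a transfer of two hydrogens, one from ruthenium and one from nitrogen, to a carbonyl group.

In the drawing C2-H3 and O4-H5 form, and Ru3-H3 and N5-H5 break. The drawn products are therefore an indanol, with C2 now a stereocentre, and a ruthenium complex in which Ru3 keeps its aromatic ring and its bonds to N5 and the alkoxide oxygen.

The drawing leaves several questions open. Do the partners stay together as one unit? Where do H3 and H5 stand at the top? Do the two hydrogens travel in a single event? Does the finish lie above the outset?

At the start and at the end the two drawn molecules lie together as one complex. Ru3-H3 measures 1.89 Å at the top, and C2-H3 is 1.29 Å at the top. At the top N5-H5 measures 1.08 Å, and at the top O4-H5 is 1.54 Å. At the top O4-C2 stands at 1.30 Å, and Ru3-N5 is 2.13 Å at the top. The angle Ru3-H3-C2 measures 147° at the top, and at the top the angle N5-H5-O4 comes to 165°.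

OrbMol v2 approximates ωB97M-V/def2-TZVPD, and a small network trained at this level on like steps corrected the electronic energies.

No bond lengths are given for the start and the end, as too few were checked.

Energies are gas-phase electronic energy, counted from the first minimum.

The answer to the opening question is a climb of 17.2 kcal/mol to the saddle point.

Only one starting arrangement and conformer of the partners was followed.

The end complex carries a return barrier of 13.9 kcal/mol. Counted from the start, the final form is 3.3 kcal/mol higher. Zero-point energy is not part of the electronic energies, while a hydrogen moves in this step. A stop on the way, at an ion pair in which only the hydride has moved, is not ruled out by this method, and it would mean a second saddle point.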